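Notes to self on the addition of `[H]/N=C/N` to `[H]/N=C(\C)C=C`, giving `[H]/N=C/NC(C)(N)C=C`. Labelled version, to keep the atoms straight: `[H]/[N:3]=[C:2](\C)C=C.[H]/[N:6]=[CH:9]/[NH2:1]>>[H]/[N:1]=[CH:9]/[NH:6][C:2](C)(C=C)[NH2:3]`.

What sits where. C2 is the carbon of the imine double bond to N3, and it also bears a methyl group and a vinyl group. N3 bears one hydrogen. In the other partner, C9 lies between two nitrogens: N6, drawn with the double bond to C9, and N1, the amino nitrogen that bears H1. Read off the drawings, C2-N6 forms, N3-H1 forms, and N1-H1 breaks. C2-N3 drops to a single bond, C9-N6 drops to a single bond, and N1-C9 rises to a double bond. The reacting atoms C2, N6, C9, N1, H1 and N3 form a ring of six atoms at the transition state.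

Now the view from the structures alone, with no numbers seen. The forecaster reasoned that the methyl and vinyl groups on C2 work against the attack of N6. It thought that the vinyl group, conjugated with the imine double bond, would make C2 a poorer target. The forecaster argued that H1 could be handed over only once N3 had built up negative character. C2-N6 was therefore expected to change before N3-H1, and the path was expected to run in two stages through one saddle point. The forecaster judged that the addition has no great driving force, so the transition state should be central. For the barrier it reasoned from the weak electrophile and the cost of the cyclic proton relay, and the number it expected comes with the verdict below.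

Conventions, so I don't trip later: energies are given in electronic energy at B3LYP-D3(BJ)/def2-SVP in the gas phase, unless something else is named, and a barrier is counted from the complex of the two partners. Also, bond orders are Wiberg bond orders in the IAO basis.

Walking the path from the reactant end. What to look at here is where H1 stands between its two nitrogens and how wide the gap from C2 to N6 is: at 2% of the stretch of the path in which the bonds change the electronic energy at B3LYP-D3(BJ)/def2-SVP in the gas phase is 6.6 kcal/mol above the complex of the two partners, with N3-H1 at 1.79 Å (bond order 0.11), C2-N6 at 2.44 Å (0.06), N1-H1 at 1.03 Å (0.79).

Next stop is the top of the profile, with the same three bonds to check. Where does it lie? The transition state comes at 46% of the stretch of the path in which the bonds change. In detail, at 46% of the stretch of the path in which the bonds change the electronic energy at B3LYP-D3(BJ)/def2-SVP in the gas phase is 21.5 kcal/mol above the complex of the two partners, with N3-H1 at 1.25 Å (bond order 0.48), C2-N6 at 2.08 Å (0.34), N1-H1 at 1.33 Å (0.42).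

The climb itself comes out as a barrier in electronic energy above the complex of the two partners at B3LYP-D3(BJ)/def2-SVP in the gas phase that comes to 21.5 kcal/mol. A single point on the same geometry yields a barrier in electronic energy above the complex of the two partners at ωB97M-V/def2-TZVP//B3LYP-D3(BJ)/def2-SVP in the gas phase that comes to 25.6 kcal/mol. On the height: the blind forecast of 24.0 kcal/mol for the barrier in electronic energy above the complex of the two partners at B3LYP-D3(BJ)/def2-SVP in the gas phase came out 2.5 kcal/mol too high.

How does the proton hand-over run? For the two bonds to H1, along the path N1-H1 and N3-H1 change together.

Then the carbon-nitrogen bond against the proton. The blind forecast that C2-N6 would change before N3-H1 along the path has the numbers leaning against it: at the transition state they put N3-H1 ahead, though not by enough on every measure for a firm call.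

As for the shape of the profile, the forecast that the path would run in two stages does not hold: the path has a single stage.

Position of the saddle point, to finish: the forecast that the transition state would be central holds: judged by how far the bond changes have come, the transition state is central.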